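Start with what the drawing shows. The reactant `Cc1c[o:8][c:4]([NH2:3])[cH:2]1` is a five-membered ring holding the oxygen O8. The amino nitrogen N3 sits on C4, the ring carbon joined directly to O8. Next to C4 stands C2, a ring carbon that carries one hydrogen, and beyond C2 comes the carbon with the methyl group. In the product `CC1=C[O+:8]=[C-:4][C@H:2]1[NH2:3]` the amino group has moved over to C2, which now has four single bonds. C4 is left with a formal negative charge beside a formally positive O8. So two bonds matter: N3-C2 forms and C4-N3 breaks. The three atoms N3, C2 and C4 make up a ring of three at the transition state. No hydrogen moves and the ring stays closed.

What would one expect from the structures alone? The forecaster reasoned that the product would be a very high-lying species, with the reverse shift needing only a small push. It therefore expected the forward barrier to sit just above the product energy. The forecaster inferred from this that the transition state should look like the product and would come late on the path. The forecaster pictured the nitrogen bridging both carbons at once, so it expected one coupled stage. Within that stage the forecaster thought the hold on C4 should loosen first, since the nitrogen could lean across only once released, and that the link to C2 would finish last.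

Now to the calculation, with two conventions. On the energies, what follows is electronic energy at B3LYP-D3(BJ)/def2-SVP in the gas phase wherever nothing else is named, with each barrier counted from the minimum at the reactant end of the path. On the bonds, bond orders are Wiberg bond orders in the IAO basis.

Follow the nitrogen from the reactant end. The place to stop is the top of the path, and the thing to look at there is how N3 is held by each of its two carbon neighbours: at 19% of the stretch of the path in which the bonds change the electronic energy at B3LYP-D3(BJ)/def2-SVP in the gas phase is 88.7 kcal/mol above the minimum at the reactant end of the path, with N3-C2 at 1.75 Å (bond order 0.57), C4-N3 at 1.53 Å (0.88). For the climb the calculation gives a barrier of 88.7 kcal/mol in electronic energy above the minimum at the reactant end of the path at B3LYP-D3(BJ)/def2-SVP in the gas phase. With the second method the calculation gives a barrier of 84.8 kcal/mol in electronic energy above the minimum at the reactant end of the path at ωB97M-V/def2-TZVP//B3LYP-D3(BJ)/def2-SVP in the gas phase. On the height, the blind forecast of 60.0 kcal/mol for the barrier in electronic energy above the minimum at the reactant end of the path at B3LYP-D3(BJ)/def2-SVP in the gas phase came out 28.7 kcal/mol too low.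

Where does this top lie among the bond changes? On that question, the blind forecast that the transition state would be late does not hold: judged by how far the bond changes have come, the transition state is early.

Which of the two bonds to nitrogen moves ahead of the other? Each bond has its own midpoint on the path. For the new bond the calculation finds that N3-C2 is half changed at 18% of the stretch of the path in which the bonds change. For the old one it finds that C4-N3 is half changed at 46% of that stretch. On the sequence, the blind forecast that C4-N3 would change before N3-C2 along the path does not hold: along the path C4-N3 lags behind N3-C2.

Beyond the top, the bond to watch is the old link between nitrogen and the carbon next to oxygen. A point further toward the product end shows where both bonds stand: at 76% of the stretch of the path in which the bonds change the electronic energy at B3LYP-D3(BJ)/def2-SVP in the gas phase is 75.3 kcal/mol above the minimum at the reactant end of the path, with N3-C2 at 1.46 Å (bond order 0.96), C4-N3 at 2.17 Å (0.25).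

That leaves the overall form of the path. On this, the blind forecast that the path would run in one stage does not hold: the path runs in two stages through a single transition state, with no minimum between them.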